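The question asks which bonds change in `[Cl:5][C:8][Cl:6].N#CC[C:3]#[CH:1]>>N#CC[C:3]1=[CH:1][C@@:8]1([Cl:5])[Cl:6]` and how high the barrier of this step stands.

C8-C1 and C8-C3 have to be made, C1-C3 drops to a double bond, and no bond has to be broken.

The left side holds two molecules. `[Cl:5][C:8][Cl:6]` is dichlorocarbene: C8 carries Cl5 and Cl6 and nothing else, so it stands at two bonds, and no atom bears a formal charge. `[CH:1]#[C:3]CC#N` is a terminal alkyne: C1 carries one hydrogen and is triply bonded to C3, and C3 carries a methylene group, which in turn carries the cyano group.

Now count the bonds at each reacting carbon. C8 has two bonds on the left and four on the right, to Cl5, Cl6, C1 and C3. C1 keeps its hydrogen and C3 keeps its methylene group, and each of them exchanges one of its three bonds to the other for a single bond to C8. The cyano group and the methylene carbon take no part, as no bond there changes.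

Both new bonds end at the same carbon, so C1, C3 and C8 close a three-membered ring. The product `N#CC[C:3]1=[CH:1][C:8]1([Cl:5])[Cl:6]` is a cyclopropene: the double bond between C1 and C3 lies inside the ring, C8 is the ring carbon with two chlorines, and the side chain stands on C3. The whole change runs through one saddle point, reached from the complex of the two partners. What remains is the height of that saddle point.

No structure was relaxed in a solvent: each number there rests on single points at the gas-phase geometries and is set against the gas phase; energies are electronic, at B3LYP-D3(BJ)/def2-SVP, the barrier counted from the complex of the two partners; 0.5 kcal/mol or less counts as about the same. In the calculation, the addition has a barrier of 3.8 kcal/mol in the gas phase. In the conductor-like model acetonitrile raises the barrier by 0.3 kcal/mol and toluene raises it by 0.1 kcal/mol: both count as about the same as in the gas phase. In SMD acetonitrile lowers the barrier by 0.5 kcal/mol and toluene lowers it by 0.5 kcal/mol: both count as about the same as in the gas phase. The two continuum models part most for acetonitrile: SMD gives a barrier 0.8 kcal/mol lower than the conductor-like model. By charge is meant the IAO charge. The labelled atoms are C8 of the carbene with its Cl5 and Cl6, and the two alkyne carbons C1 and C3; at them C8-C1 and C8-C3 form and C1-C3 drops to a double bond. Signs aside, the labelled atoms bear 0.12 e less charge at the transition state than at the reactant end of the path. In every 100 steps computed alike whose labelled atoms bear over 0.10 e less charge, signs aside, at the transition state, acetonitrile in the conductor-like model lowers the barrier in 31, raises it in 33 and leaves it about the same in 36: this step belongs to the 36 with about the same barrier; in SMD acetonitrile leaves this step's barrier about the same.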